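For the step `C/[N:3]=[N+:1](\C)[N-:5]c1ccc(Br)cc1.C[C:6]#[CH:9]>>C[N:3]1[N:1](C)[N:5](c2ccc(Br)cc2)[CH:9]=[C:6]1C`, how far along its path does the saddle point lie, and where does that place the step among the others of its class?

The ring in which the bonds change is the ring of the reacting atoms at the saddle point: five atoms, in the order N3, N1, N5, C9, C6, with the new bonds N3-C6 and N5-C9 closing it. As drawn, from left to right, this step is a 1,3-dipolar cycloaddition of an azimine to an alkyne.

The azimine is `C/[N:3]=[N+:1](\C)[N-:5]c1ccc(Br)cc1`, a chain of three nitrogen atoms. N3, at one end of the chain, carries a methyl group and is joined to N1 by a double bond. N1, the central atom, carries the second methyl group and the formal positive charge. N5, at the other end, carries the formal negative charge and a phenyl ring with a bromine atom para to the nitrogen. The alkyne is `C[C:6]#[CH:9]`, which is propyne. C6 is its internal carbon and carries a methyl group. C9 is its terminal carbon and carries a hydrogen atom. A triple bond joins the two.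

The product `C[N:3]1[N:1](C)[N:5](c2ccc(Br)cc2)[CH:9]=[C:6]1C` tells which ends meet. N3-C6 forms, and it joins the methyl-bearing end of the nitrogen chain to the methyl-bearing carbon of the alkyne. N5-C9 forms in the same step, and it joins the nitrogen with the bromophenyl group to the carbon with the hydrogen atom. N3-N1 drops to a single bond. C6-C9 is a triple bond in the alkyne and a double bond in the product. The drawing gives N1-N5 as a single bond on both sides of the arrow. The nitrogen chain stays intact, with N1 bonded to both N3 and N5, and each reacting atom keeps the group it carries in the reactants. Going round the product ring, the groups run as follows: methyl on C6, methyl on N3, methyl on N1, the bromophenyl group on N5 and hydrogen on C9. The product as drawn carries no formal charges.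

A bond's progress is the share made of its change in Wiberg bond order from end to end of the path; the energies, electronic, in the gas phase, at B3LYP-D3(BJ)/def2-SVP, count from the complex of the two partners. The step has a barrier of 22.7 kcal/mol and a reaction energy of -40.8 kcal/mol. The saddle point in numbers: N3-C6 2.12 Å (bond order 0.36) and N5-C9 2.16 Å (bond order 0.33). On the mean the two forming bonds have come 33% of their way at the saddle point; the 158 steps of its class computed alike show a median of 30%, eight of ten between 28% and 32%: this step lies at the upper edge of that span, within a point of its end. Cut in two at their median reaction energy, -51.5 kcal/mol, these steps stand so: the more downhill half has its saddle points at a median of 29%, the other half at 30%: within a point of each other: in this class the two halves do not part; this step is of the less downhill half. Beside two other classes computed alike, from the most downhill on, each with its median reaction energy and the median of how far the bonds have come at its saddle points: this step's own class, 158 steps: -51.5 kcal/mol, 30%; 43 steps of the kind a retro-Diels-Alder loss of an alkene from a bicyclooctadiene to an arene: -10.3 kcal/mol, 50%; 152 steps of the kind a [1,5]-sigmatropic shift of a silyl group around a cyclopentadiene ring: +1.4 kcal/mol, 51%. Within 2 points of the median of this step's class: there lie eight of ten or more of its steps, and so much a next step of the class has to allow for.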